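`C[C:2]#[N+:3][CH2-:4].C[C:8]#[C:1]c1cccc(Cl)c1`

C2-C1 and C4-C8 are the bonds to be made in `C[C:2]#[N+:3][CH2-:4].C[C:8]#[C:1]c1cccc(Cl)c1>>C[C:2]1=[N:3][CH2:4][C:8](C)=[C:1]1c1cccc(Cl)c1`, and the drawing marks none to be broken.

The step drawn here, read from left to right, is a 1,3-dipolar cycloaddition of a nitrile ylide to an alkyne.

What are the two molecules? The ylide `[CH2-:4][N+:3]#[C:2]C` has a reacting chain of three atoms: C2 carries a methyl group and a triple bond to N3, N3 carries the positive charge, and C4 is a methylene end with the negative charge. The alkyne `C[C:8]#[C:1]c1cccc(Cl)c1` has its triple bond between C1 and C8; C8 carries a methyl group, and C1 carries a phenyl ring with a chlorine meta to the alkyne.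

Which atom bonds to which? The new bond C2-C1 joins the methyl-bearing carbon of the ylide to the aryl-bearing carbon of the alkyne. The new bond C4-C8 joins the methylene end to the methyl-bearing carbon of the alkyne.

What is new in the product? `C[C:2]1=[N:3][CH2:4][C:8](C)=[C:1]1c1cccc(Cl)c1` is a neutral five-membered ring of C2, N3, C4, C8 and C1. C1-C8 is a double bond there, and the carbon-nitrogen triple bond of the ylide is a double bond.

In this class two molecules meet at the saddle point; its barriers here are measured from the separated molecules, at B3LYP-D3(BJ)/def2-SVP, gas phase, on that level's own geometries and harmonic frequencies. To the electronic barrier is added the change in zero-point energy, the energy that a molecule's vibrations keep even at absolute zero. This step's barrier: 5.8 kcal/mol in electronic energy, 6.5 kcal/mol with zero-point energy; the correction is +0.7 kcal/mol. Counted over 167 of the class's steps, the correction has a median of +0.9 kcal/mol; the middle four fifths reach from +0.5 kcal/mol to +1.2 kcal/mol; the step told here lies inside that range. To estimate a further step of this class, add 0.9 kcal/mol to its electronic barrier and expect to be within 0.4 kcal/mol, as for at least four in five counted steps. Tried on this step: 5.8 kcal/mol and 0.9 kcal/mol add up to 6.7 kcal/mol; the calculation gives 6.5 kcal/mol: 0.2 kcal/mol off, inside the margin.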